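One step at a time. The forecaster had the structures, the bonds that change, the level, the medium and the question. It had no number from the calculation. I begin from the same place, with the reaction as drawn: `C[C:8](=[O:1])/[CH:5]=[CH:6]\[O:3][C:4](=O)C1OCCO1>>C/[C:8]([O:1][C:4](=O)C1OCCO1)=[CH:5]/[CH:6]=[O:3]`.

The step drawn here, read from left to right, is a 1,5-shift of an acyl group between the two oxygens of an enol ester of a 1,3-dicarbonyl compound.

I read the left side. C4 is the ester carbonyl carbon, and it is bonded to O3. O3 is bonded to C6. C6 is double-bonded to C5, and C5 is joined to C8. C8 carries a methyl group and the ketone oxygen O1. C4 also bears a dioxolane ring of five atoms.

Now the right side. The atoms are the same. C4 is now bonded to O1, so O1-C4 forms and O3-C4 breaks. O3 ends as the aldehyde oxygen on C6, and O1 ends as the ester oxygen on C8. In the same step O1-C8 drops to a single bond, and C6-O3 rises to a double bond. C5-C6 drops to a single bond, and C8-C5 rises to a double bond. The methyl group stays on C8.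

Next, the forecaster's reasoning. The forecaster pictured C4 passing from O3 to O1 with both carbon-oxygen bonds partly made at the saddle point. The forecaster judged the two ends to be electronically similar. It reasoned that each end was an oxygen on a conjugated carbon, and that the same acyl carbon would migrate in both directions. The forecaster concluded that the reaction would be almost degenerate. It expected the product to end slightly above the reactant, and it expected the transition state to lie essentially in the middle. The forging of O1-C4 was expected to lag a little, with that bond a little longer than O3-C4. The forecaster guessed a figure for each of the two lengths. The forecaster argued that the conjugation of the enol ester would have to be partly broken. It concluded that this would cost energy in the gas phase, and it guessed a figure for the barrier.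

I turn to the calculation. Unless something else is named, an energy here is an electronic energy at ωB97M-V/def2-TZVP on geometries from B3LYP-D3(BJ)/def2-SVP in the gas phase, and a barrier is counted from the reactant at its lowest located minimum.

How high is the pass? On the geometries optimised at B3LYP-D3(BJ)/def2-SVP, the saddle point's and those of the minima on both sides, the barrier in electronic energy above the reactant at its lowest located minimum in the gas phase comes to 16.0 kcal/mol at B3LYP-D3(BJ)/def2-SVP, 19.0 kcal/mol at M06-2X/6-311+G(d,p), 18.9 kcal/mol at M06-2X/def2-TZVP, 15.2 kcal/mol at PBE0-D3(BJ)/def2-TZVP and 16.8 kcal/mol at ωB97M-V/def2-TZVP. The blind forecast of 28.0 kcal/mol for the barrier in electronic energy above the reactant at its lowest located minimum at ωB97M-V/def2-TZVP//B3LYP-D3(BJ)/def2-SVP in the gas phase came out 11.2 kcal/mol too high.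

Two further figures belong here. Going from the gas phase to the SMD (solvation model based on density) continuum model of toluene at B3LYP-D3(BJ)/def2-SVP, in electronic energy, lowers the barrier, counted from the reactant at its lowest located minimum, by 1.4 kcal/mol. Likewise, going from the gas phase to the SMD (solvation model based on density) continuum model of acetonitrile at B3LYP-D3(BJ)/def2-SVP, in electronic energy, lowers the barrier, counted from the reactant at its lowest located minimum, by 2.7 kcal/mol.

Now the two ends of the step. Between them the calculation places a reaction energy of 4.7 kcal/mol in electronic energy between the separate, relaxed molecules of the two sides at ωB97M-V/def2-TZVP//B3LYP-D3(BJ)/def2-SVP in the gas phase.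

On to the bonds at C4, the breaking one to begin with. The path opens with O3-C4 measuring 1.38 Å at the reactant end of the path. Then comes O3-C4 measuring 1.71 Å at the transition state. The forecast of 1.88 Å for O3-C4 came out 0.17 Å too long.

The forming bond is the other side of the same carbon. Its end point is O1-C4 measuring 1.38 Å at the product end of the path. Next comes O1-C4 measuring 1.71 Å at the transition state. The forecast of 1.95 Å for O1-C4 came out 0.24 Å too long. O1-C4 at the transition state, 1.71 Å, and O3-C4, 1.71 Å, are about the same.

Now the bond orders. By bond order is meant the Wiberg bond order in the IAO basis, by charge the IAO charge, at B3LYP-D3(BJ)/def2-SVP. The two bonds at the acyl carbon appear as O1-C4 with a bond order of 0.50 at the transition state and O3-C4 with a bond order of 0.51. The chain between the two oxygens carries O1-C8 with a bond order of 1.40, C8-C5 with a bond order of 1.33 and C5-C6 with a bond order of 1.40. At its aldehyde end stands C6-O3 with a bond order of 1.42.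

Charges, atom by atom. For the ketone oxygen I set a charge of -0.42 e on O1 at the reactant end of the path beside a charge of -0.37 e on O1 at the transition state. For the enol oxygen I set a charge of -0.31 e on O3 at the reactant end of the path beside a charge of -0.35 e on O3 at the transition state. The acyl carbon shows a charge of 0.50 e on C4 at the reactant end of the path and a charge of 0.50 e on C4 at the transition state.

How far has each bond come at the saddle point? O1-C4 has covered 49% of the way to its product bond order. O3-C4 has covered 49% of the way to its product bond order. The two forming and breaking bonds have made 49% of their change in bond order on average. O3-C4 and O1-C4 are about equally far along at the transition state. Along the path O3-C4 and O1-C4 change together.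

That leaves the shape of the path. The path runs in one stage. The blind forecast that the transition state would be central holds: the saddle point is central.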